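Notes to self on one saddle point and the numbers it carries. The step as drawn: `C/[N:2]=[C:5](\C1CCCC1)[N:1]=[N+:6]=[N-:9]>>C[n:2]1[c:5](C2CCCC2)[n:1][n:6][n:9]1`. N2 carries a methyl group. C5 carries the cyclopentyl ring and the azide chain, which runs N1, N6, N9, with N9 as its terminal atom. N2 and C5 are joined, so both ends of the new bond belong to the same molecule, and no second partner comes in. The bond that forms is N2-N9. The product has a five-membered ring of four nitrogens and one carbon. The methyl group and the cyclopentyl ring stand on neighbouring atoms of that ring. C5-N1, N1-N6, N2-C5 and N6-N9 all lie in the ring and change order in the same step. No bond breaks.

As drawn, from left to right, this step is an azide-tetrazole ring closure.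

How high is the barrier of this step? From which point is it counted? What becomes of the number when the level changes, and when a continuum solvent enters?

Energies are given in electronic energy at ωB97M-V/def2-TZVP//B3LYP-D3(BJ)/def2-SVP in the gas phase, unless something else is named, and a barrier is counted from the reactant at its lowest located minimum. For this step the calculation gives a 13.8 kcal/mol barrier in electronic energy above the reactant at its lowest located minimum at ωB97M-V/def2-TZVP//B3LYP-D3(BJ)/def2-SVP in the gas phase.

With one molecule there are no separated partners to count from. A second starting point is the end of the path itself. Counted from there, the step has a 13.8 kcal/mol barrier in electronic energy above the minimum at the reactant end of the path at ωB97M-V/def2-TZVP//B3LYP-D3(BJ)/def2-SVP in the gas phase.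

Now the geometries stay put and the energy method changes. Keeping the structures of the saddle point and of the minima on both sides as B3LYP-D3(BJ)/def2-SVP gave them, the barrier in electronic energy above the reactant at its lowest located minimum in the gas phase is 13.2 kcal/mol at B3LYP-D3(BJ)/def2-SVP, 16.8 kcal/mol at M06-2X/def2-TZVP, 14.2 kcal/mol at ωB97X-D/6-311+G(d,p), 14.4 kcal/mol at ωB97X-D/def2-SVP and 13.8 kcal/mol at ωB97M-V/def2-TZVP.

Each of these can also be set against the method that made the geometries. Taking that as the reference, in electronic energy in the gas phase, the change from B3LYP-D3(BJ)/def2-SVP to M06-2X/def2-TZVP//B3LYP-D3(BJ)/def2-SVP raises the barrier, counted from the reactant at its lowest located minimum, by 3.6 kcal/mol. Next, in electronic energy in the gas phase, the change from B3LYP-D3(BJ)/def2-SVP to ωB97X-D/def2-SVP//B3LYP-D3(BJ)/def2-SVP raises the barrier, counted from the reactant at its lowest located minimum, by 1.2 kcal/mol. Likewise, in electronic energy in the gas phase, the change from B3LYP-D3(BJ)/def2-SVP to ωB97X-D/6-311+G(d,p)//B3LYP-D3(BJ)/def2-SVP moves the barrier, counted from the reactant at its lowest located minimum, by 1.0 kcal/mol, which counts as about the same.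

Continuum solvents come last, two models for each of two solvents. On the acetonitrile side, going from the gas phase to a conductor-like polarizable continuum model of acetonitrile at B3LYP-D3(BJ)/def2-SVP, in electronic energy, moves the barrier, counted from the reactant at its lowest located minimum, by 0.8 kcal/mol, which counts as about the same, while going from the gas phase to the SMD (solvation model based on density) continuum model of acetonitrile at B3LYP-D3(BJ)/def2-SVP, in electronic energy, lowers the barrier, counted from the reactant at its lowest located minimum, by 1.3 kcal/mol. On the toluene side, going from the gas phase to a conductor-like polarizable continuum model of toluene at B3LYP-D3(BJ)/def2-SVP, in electronic energy, moves the barrier, counted from the reactant at its lowest located minimum, by 0.4 kcal/mol, which counts as about the same, while going from the gas phase to the SMD (solvation model based on density) continuum model of toluene at B3LYP-D3(BJ)/def2-SVP, in electronic energy, moves the barrier, counted from the reactant at its lowest located minimum, by 0.8 kcal/mol, which counts as about the same.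

Where does the step lead? The step has a reaction energy in electronic energy between the minima at the two ends of the path at B3LYP-D3(BJ)/def2-SVP in the gas phase that comes to -17.3 kcal/mol. It also shows a reaction energy in electronic energy between the minima at the two ends of the path at ωB97M-V/def2-TZVP//B3LYP-D3(BJ)/def2-SVP in the gas phase that comes to -23.5 kcal/mol.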